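`CC(C)O[C@H:5](C)[C:8](=O)[N:9]=[N+:4]=[N-:3]>>CC(C)O[C@H:5](C)[N:9]=[C:8]=O.[N:4]#[N:3]`

`COC[C@H:5](C)[C:8](=O)[N:9]=[N+:4]=[N-:3]>>COC[C@H:5](C)[N:9]=[C:8]=O.[N:4]#[N:3]`

The two reactions drawn here belong to one class: read from left to right, each is a Curtius rearrangement.

The reacting core is the same in the isopropoxy member and the methoxymethyl member: an acyl azide in which the carbonyl carbon C8 carries the chain of three nitrogens N9, N4 and N3, with the formal positive charge on N4 and the formal negative charge on N3. C8 is bonded to C5, a stereocentre that also bears a methyl group and a hydrogen. As drawn, one bond forms and two break in each reaction: C5-N9 forms, C5-C8 breaks and N9-N4 breaks. C8-N9 rises to a double bond, N4-N3 rises to a triple bond, and C8 keeps its oxygen. The one group that is changed is the remaining substituent on C5, the atom that gains the bond to N9 and loses the bond to C8. In the isopropoxy member it is an isopropoxy group, with its ether oxygen bonded directly to C5. In the methoxymethyl member it is a methoxymethyl group, with a methylene carbon bonded to C5 and the ether oxygen on that methylene carbon. The bonds within this group are drawn alike on both sides of each reaction. Each reaction gives an isocyanate, in which N9 links C5 to C8, and molecular nitrogen, made up of N4 and N3.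

Electronic energy and the gas phase apply to every barrier here; two barriers that lie 1.0 kcal/mol or less apart count as too close to call; the zero of both barriers is the reactant at its lowest located minimum; no structure is optimised anew for either level: the geometries are those of B3LYP-D3(BJ)/def2-SVP. The isopropoxy member comes to a barrier of 33.2 kcal/mol at B3LYP-D3(BJ)/def2-SVP, the methoxymethyl member to one of 35.7 kcal/mol; the gap is 2.5 kcal/mol, and the lower barrier is the isopropoxy member's. The isopropoxy member's barrier stands at 28.1 kcal/mol and the methoxymethyl member's at 30.1 kcal/mol at B3LYP-D3(BJ)/def2-TZVP: the two lie 2.0 kcal/mol apart, and the isopropoxy member has the lower barrier. Between B3LYP-D3(BJ)/def2-SVP and B3LYP-D3(BJ)/def2-TZVP the two barriers move by -5.1 kcal/mol (the isopropoxy member) and -5.6 kcal/mol (the methoxymethyl member); the gap between the two, counted as the methoxymethyl member's barrier less the isopropoxy member's, changes from +2.5 kcal/mol to +2.0 kcal/mol, by 0.5 kcal/mol. Across 297 counted pairs of 203 reactions in this class, the same change of level moves a barrier by 5.7 kcal/mol in the median and a pair's gap by 0.2 kcal/mol, sizes without sign; eight of ten gaps move by 0.6 kcal/mol or less; counted over the 146 pairs whose gap is called at B3LYP-D3(BJ)/def2-SVP: the same order at B3LYP-D3(BJ)/def2-TZVP in 129, the other order in none, too close to call in 17; this pair is one of those counted. If a further pair of this class is in question, the estimate of the gap at B3LYP-D3(BJ)/def2-TZVP is the gap at B3LYP-D3(BJ)/def2-SVP, to within 0.6 kcal/mol in eight cases of ten; a barrier by itself moves by 5.7 kcal/mol in the median, at least twice as far as a gap (0.2 kcal/mol); how true either level is lies outside these numbers. Here the gap moves by 0.5 kcal/mol, which is within the allowance of 0.6 kcal/mol; the isopropoxy member has the lower barrier at B3LYP-D3(BJ)/def2-SVP and at B3LYP-D3(BJ)/def2-TZVP alike: the order holds.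

How often such an estimate holds was counted on some computed cases of the class; for further cases it may hold less often.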